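`CC(C)(Br)[C:8]#[CH:3].C[BH:4]C>>CC(C)(Br)/[CH:8]=[CH:3]/[B:4](C)C`

`CCOC(C)(C)[C:8]#[CH:3].C[BH:4]C>>CCOC(C)(C)/[CH:8]=[CH:3]/[B:4](C)C`

The two reactions shown share their class: either one, taken from left to right as drawn, is a hydroboration of an alkyne by a free monomeric borane, boron and hydrogen adding to one side over four centres.

Both reactions start from the same borane, `C[BH:4]C`: one boron, B4, carrying two methyl groups and the hydrogen H4. Both alkynes share a skeleton as well: a triple bond between C3 and C8, with C3 at the open end holding its own hydrogen and C8 joined to a carbon that bears two methyl groups. The left-hand side of the bromo member has `[CH:3]#[C:8]C(C)(C)Br` beside the borane, and the left-hand side of the ethoxy member has `[CH:3]#[C:8]C(C)(C)OCC`. The right-hand side of each reaction is one molecule, an alkenylborane: `C[B:4](C)/[CH:3]=[CH:8]/C(C)(C)Br` for the bromo member and `CCOC(C)(C)/[CH:8]=[CH:3]/[B:4](C)C` for the ethoxy member. The bond changes are the same in the two reactions: C3-B4 and C8-H4 are new bonds, B4-H4 is lost, and C3-C8, a triple bond on the left, is a double bond on the right. The one changed group is a bromine atom in the bromo member and an ethoxy group, bonded through its oxygen, in the ethoxy member. On both sides of each reaction, this group stands on the carbon with the two methyl groups, next to C8, and so on neither C3 nor C8 itself.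

The four numbers rest on the structures optimised at B3LYP-D3(BJ)/def2-SVP, on which the harmonic frequencies are computed at the same level; the reaction energies compared come from the single level B3LYP-D3(BJ)/def2-SVP, for the gas phase; either member's reaction energy is a difference between the separate, relaxed molecules of the two sides: right-hand side less left-hand side; lower means more negative or less positive, and a lower member is named only where the two differ by more than 1.0 kcal/mol; free energy is meant at 298.15 K, with each molecule as an ideal gas at 1 atm; where two molecules become one, the free motion of two is traded for vibration in one, and the entropy so lost puts the reaction energy in free energy above the electronic one.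

In electronic energy the reaction energy of the bromo member is -56.8 kcal/mol and that of the ethoxy member -55.3 kcal/mol; the bromo member's reaction energy is the lower of the two, by 1.5 kcal/mol.

For the reaction energy in free energy the calculation returns -40.9 kcal/mol for the bromo member and -40.4 kcal/mol for the ethoxy member; the two differ by 0.5 kcal/mol: too close to call.

Subtracting the bromo member's reaction energy from the ethoxy member's gives the energy of a formal exchange: the ethoxy member's reaction forwards, the bromo member's backwards.

Between electronic energy and free energy the shifts in reaction energy are +15.9 kcal/mol for the bromo member, +14.9 kcal/mol for the ethoxy member; with its sign, the difference is +1.5 kcal/mol before and +0.5 kcal/mol after the change, 1.0 kcal/mol apart.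

The count for this class covers 75 pairs built from 50 reactions: a pair's difference changes by a median of 0.5 kcal/mol, against 15.7 kcal/mol for a reaction energy alone, both as sizes; in eight pairs out of ten the change is 0.8 kcal/mol or less; a lower member can be named in electronic energy in 50 pairs: in free energy the same member is lower in 47, the other in none, and the call is too close in 3; this pair was itself counted.

If a further pair from the class is to be judged, no correction is applied: the difference in electronic energy is taken over in free energy, and eight times out of ten that misses by 0.8 kcal/mol or less; in 47 of the 50 ranked pairs the lower member stays the same; single reaction energies are shifted at least twice as much, 15.7 kcal/mol against 0.5 kcal/mol in the median; the counts compare one setting with the other and give no verdict on the harmonic treatment.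

In this pair the difference changes by 1.0 kcal/mol, outside the rule's 0.8 kcal/mol; the ranking that can be given in electronic energy, with the bromo member lower, is too close to call in free energy.

How often such an estimate holds was counted on some computed cases of the class; for further cases it may hold less often.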